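Start with what sits on the reacting atoms, as drawn: `FC(F)(F)c1ccc([C:1]#[CH:3])cc1.Cl[B:8](Cl)[Cl:7]>>FC(F)(F)c1ccc(/[C:1](=[CH:3]/[Cl:7])[B:8](Cl)Cl)cc1`. As drawn, from left to right, this step is a haloboration of an alkyne, boron and the halogen adding to one side over four centres. The alkyne is `FC(F)(F)c1ccc([C:1]#[CH:3])cc1`, a terminal one. C3 is the end carbon and bears one hydrogen. C1 is the inner carbon and bears the benzene ring directly. That ring carries a trifluoromethyl group para to the alkyne. The other molecule is `Cl[B:8](Cl)[Cl:7]`, boron trichloride: B8 bears three chlorines and nothing else. Only one of these chlorines has a label, Cl7, and that's the one to keep an eye on. The four reacting atoms are C1, C3, B8 and Cl7. Two bonds form and one breaks. The new bond C1-B8 joins the inner alkyne carbon to boron. The new bond C3-Cl7 joins the end carbon to the labelled chlorine. B8-Cl7 breaks, and boron loses that chlorine. C1-C3, the triple bond of the alkyne, drops to a double bond. What's new in the product, `FC(F)(F)c1ccc(/[C:1](=[CH:3]/[Cl:7])[B:8](Cl)Cl)cc1`, is an alkene: C1 now bears the benzene ring and a boron with two chlorines, C3 bears Cl7 and its hydrogen, and as drawn B8 and Cl7 stand cis across C1-C3. In this class two molecules meet at the saddle point; its barriers here are measured from the separated molecules, at B3LYP-D3(BJ)/def2-SVP, on that level's own geometries and harmonic frequencies, each gas ideal at 1 atm, 298.15 K. The Gibbs free energy of activation is the electronic barrier plus the changes in zero-point energy and thermal enthalpy, plus the entropy term, which is minus the temperature times the change in entropy. This step's barrier goes from 16.7 kcal/mol in electronic energy to 28.0 kcal/mol in free energy: by +11.3 kcal/mol. The entropy term alone comes to +11.3 kcal/mol: at the saddle point two molecules move as one unit, and free motion has turned into vibration. Over 59 counted steps of the class: a median correction of +12.3 kcal/mol, +10.4 kcal/mol to +13.9 kcal/mol for four in five; this step's correction lies inside that range. The rule to carry over: electronic barrier plus 12.3 kcal/mol gives the barrier in free energy, within 1.9 kcal/mol for at least four in five counted steps. For this step the sum is 29.0 kcal/mol, the computed barrier 28.0 kcal/mol: a gap of 1.0 kcal/mol, inside the margin.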